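Which bonds have to be made and broken in `Fc1ccccc1/[CH:1]=[CH:4]/[CH2:6][B:5]1OCCO1>>Fc1ccccc1[C@@H:1]([CH:4]=[CH2:6])[B:5]1OCCO1`, and how high is the barrier of this step?

The step drawn here, read from left to right, is a 1,3-borotropic shift of an allylboron compound.

B5-C1 has to form and B5-C6 has to break. One molecule goes in and one comes out, with no partner, so the two structures are isomers.

The reactant is built on a chain of three carbons, C1, C4 and C6, with boron on the end atom C6. C1 and C4 are joined by a double bond, drawn trans, and each of them bears one hydrogen. C1 also carries a benzene ring with a fluorine on the ring carbon next to the point of attachment. C6 is a methylene carbon bonded to C4 and B5. B5 has three bonds, one to C6 and two to oxygen atoms. These oxygens belong to a five-membered ring made of B5, the two oxygens and two methylene carbons. No atom bears a formal charge.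

The three carbons C1, C4 and C6 stay linked in the same sequence. Both oxygens stay on B5, the five-membered ring stays intact, the fluorinated benzene ring stays on C1, and each hydrogen stays on its carbon.

In the product, B5-C1 is the new bond, C6-C4 rises to a double bond and C4-C1 drops to a single bond. C1 now bears the boron ring, the fluorinated benzene ring, one hydrogen and a vinyl group made of C4 and C6, with C6 as its methylene end. C1 is a stereocentre, drawn with one configuration.

Barriers from the reactant at its lowest located minimum, in electronic energy, in the gas phase, on geometries optimised at B3LYP-D3(BJ)/def2-SVP.

The barrier of this step: 41.8 kcal/mol at B3LYP-D3(BJ)/def2-SVP; 44.2 kcal/mol at B3LYP-D3(BJ)/def2-TZVP; the move, +2.4 kcal/mol.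

Among the 49 steps of its class computed alike the median move is +2.2 kcal/mol; between +1.6 kcal/mol and +2.6 kcal/mol lie eight of ten: this step lies inside that span.

Add the class's median to a barrier at B3LYP-D3(BJ)/def2-SVP: in eight of ten or more of these steps the sum lay within 0.6 kcal/mol of the barrier at B3LYP-D3(BJ)/def2-TZVP; on a next step of the class allow for as much.

This step's own sum, 44.0 kcal/mol, misses its barrier at B3LYP-D3(BJ)/def2-TZVP by 0.2 kcal/mol: within the allowance; taken as it is, the barrier at B3LYP-D3(BJ)/def2-SVP misses that at B3LYP-D3(BJ)/def2-TZVP by 2.4 kcal/mol; this step is one of the 49 steps counted.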